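`COC(=O)C[N+:6](=[CH2:7])[O-:4].Cl[C:2]#[CH:1]`

We begin with the ring of five reacting atoms, and we write them round the board in order: N6, C7, C2, C1, O4. We write the whole step out as `COC(=O)C[N+:6](=[CH2:7])[O-:4].Cl[C:2]#[CH:1]>>COC(=O)C[N:6]1[CH2:7][C:2](Cl)=[CH:1][O:4]1`. As drawn, from left to right, this step is a 1,3-dipolar cycloaddition of a nitrone to an alkyne.

Let us take the two molecules one at a time. In `[CH2:7]=[N+:6]([O-:4])CC(=O)OC`, N6 carries a formal positive charge and O4 a formal negative one. N6 is double-bonded to C7, a methylene end, and singly bonded to O4. Its remaining bond goes to a methylene carbon that leads on to the ester group. In `[CH:1]#[C:2]Cl`, C2 and C1 share a triple bond; C2 carries the chlorine and C1 carries a hydrogen.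

Now we look at the other side of the arrow, `COC(=O)C[N:6]1[CH2:7][C:2](Cl)=[CH:1][O:4]1`. Two bonds form: C7-C2 and O4-C1. The drawn product holds a five-membered ring. C7-N6 drops to a single bond, and C2 and C1 are drawn with a double bond between them. Both formal charges are gone from the drawing: N6 now has three single bonds, to C7, to O4 and to the side chain. The chlorine stays on C2, C7 carries two hydrogens on both sides of the arrow, and the ester side chain stays on N6, outside the ring.

We need two conventions in the corner of the board. Unless something else is named, an energy here is an electronic energy at B3LYP-D3(BJ)/def2-SVP in the gas phase and a barrier is counted from the complex of the two partners. Charges are IAO charges and bond orders are Wiberg bond orders in the IAO basis.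

The atom pairs to watch along the path are C7 with C2, and O4 with C1. 1% into the stretch of the path in which the bonds change, the electronic energy at B3LYP-D3(BJ)/def2-SVP in the gas phase stands at 7.1 kcal/mol above the complex of the two partners; C7-C2 is 2.68 Å long (bond order 0.06), O4-C1 is 2.46 Å long (0.07).

Where on the path does the transition state lie? The transition state lies at 35% of the stretch of the path in which the bonds change.

How high does that saddle point stand? The calculation finds a barrier that comes to 14.4 kcal/mol above the complex of the two partners, in electronic energy at B3LYP-D3(BJ)/def2-SVP in the gas phase. Alongside it we write a barrier that comes to 16.9 kcal/mol above the complex of the two partners, in electronic energy at ωB97M-V/def2-TZVP//B3LYP-D3(BJ)/def2-SVP in the gas phase.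

How far have the two forming bonds, C7-C2 and O4-C1, come at the transition state? At the transition state the two forming bonds stand, on average, at 28% of their change in bond order; under 40% counts as early and over 60% as late, so it is early; the per cent of the stretch measures something else, the place on the way. The path runs in one stage.

We go on along the path and return to our two pairs, C7 with C2 and O4 with C1. 51% into the stretch of the path in which the bonds change, the electronic energy at B3LYP-D3(BJ)/def2-SVP in the gas phase stands at 10.1 kcal/mol above the complex of the two partners; C7-C2 is 2.01 Å long (bond order 0.56), O4-C1 is 2.03 Å long (0.48). The path goes on beyond the point at 51% of that stretch: the energy there is still 59.7 kcal/mol above the minimum at the product end of the path. The calculation gives a reaction energy that comes to -49.6 kcal/mol between the minima at the two ends of the path, in electronic energy at B3LYP-D3(BJ)/def2-SVP in the gas phase.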